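`O=C1CC[N+:2](=[CH2:4])[N-:1]1.C[CH:6]=[CH2:9]>>C[C@@H:6]1[CH2:4][N:2]2CCC(=O)[N:1]2[CH2:9]1`

`O=C1CC[N+:2](=[CH2:4])[N-:1]1.CNC(=O)[CH:6]=[CH2:9]>>CNC(=O)[C@H:6]1[CH2:4][N:2]2CCC(=O)[N:1]2[CH2:9]1`

One class holds both reactions shown: taken from left to right as drawn, either one is a 1,3-dipolar cycloaddition of an azomethine imine to an alkene.

Note to self: the methyl member and the methylcarbamoyl member start from the same azomethine imine, `[CH2:4]=[N+:2]1CCC(=O)[N-:1]1`. Its five-membered ring holds a carbonyl group and two adjacent nitrogens: N1 carries the formal minus charge, N2 the formal plus charge, and N2 is double-bonded to the exocyclic methylene carbon C4. Beside it on the left-hand side stands a terminal alkene, with C9 as the methylene end and C6 as the substituted end.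

The right-hand side of each reaction is one neutral bicyclic molecule with no formal charges left. Two bonds form, the same two in both members: C4-C6 and N1-C9. Neither reaction breaks a bond outright, but C4-N2 drops to a single bond, and so does C6-C9. A second five-membered ring now stands, made of N1, N2, C4, C6 and C9, and it shares N1 and N2 with the original ring.

Now the one change. In the methyl member, C6 carries a methyl group; in the methylcarbamoyl member, it carries a methylcarbamoyl group, attached through its carbonyl carbon. On both sides of both reactions, the group sits directly on C6, an atom whose bonds change.

A difference of 1.0 kcal/mol or less is too close to call; above that, the lower reaction energy is the more negative or less positive one; the level B3LYP-D3(BJ)/def2-SVP and the gas phase are common to the four reaction energies; either member's reaction energy is a difference between the separate, relaxed molecules of the two sides: right-hand side less left-hand side; the structures of reactants and products were optimised once, at B3LYP-D3(BJ)/def2-SVP, and their harmonic frequencies come from that level too; zero-point correction means adding, for each molecule, the energy that its harmonic vibrations keep at absolute zero.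

In electronic energy, -42.2 kcal/mol is computed as the reaction energy of the methyl member, -44.4 kcal/mol as that of the methylcarbamoyl member; the methylcarbamoyl member's reaction energy is the lower of the two, by 2.2 kcal/mol.

Taken in the zero-point-corrected energy, the reaction energy is -36.9 kcal/mol in the methyl member's case and -39.2 kcal/mol in the methylcarbamoyl member's; the two differ by 2.3 kcal/mol, with the methylcarbamoyl member the lower.

Subtracting the methyl member's reaction energy from the methylcarbamoyl member's gives the energy of a formal exchange: the methylcarbamoyl member's reaction forwards, the methyl member's backwards.

On going from electronic energy to the zero-point-corrected energy the reaction energy of the methyl member shifts by +5.3 kcal/mol, the one of the methylcarbamoyl member by +5.2 kcal/mol; with its sign, the difference is -2.2 kcal/mol before and -2.3 kcal/mol after the change, 0.1 kcal/mol apart.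

For 288 counted pairs from 303 reactions of the class, a reaction energy shifts by 4.9 kcal/mol in the median, a difference by 0.2 kcal/mol (sizes only); eight in ten differences change by 0.5 kcal/mol at most; a lower member is named in electronic energy in 200 pairs; in the zero-point-corrected energy that member stays lower in 184, gives way in none, and the call is too close in 16; this pair is one of the pairs counted for the class.

If a pair is a new one of this class, the difference in electronic energy serves as the estimate in the zero-point-corrected energy, to within 0.5 kcal/mol eight times out of ten; the lower member stays the lower in 184 of 200 pairs that can be ranked; one reaction energy alone shifts by 4.9 kcal/mol in the median, at least double the 0.2 kcal/mol of a difference; what is measured is the change of the kind of energy, not the error of the harmonic treatment.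

In this pair the difference changes by 0.1 kcal/mol, within the rule's 0.5 kcal/mol; and the methylcarbamoyl member keeps the lower reaction energy from electronic energy to the zero-point-corrected energy.

How often such an estimate holds was counted on some computed cases of the class; for further cases it may hold less often.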